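`C[C-:5]=[N+:4]=[CH:3][C:6](C)(O)[C:7]#N`

Two bonds carry this step: C5-C7 forms and C6-C7 breaks. In the reactant `C[C-:5]=[N+:4]=[CH:3][C:6](C)(O)[C:7]#N` the cyano carbon C7 is attached to C6, the carbon that also bears a methyl group and a hydroxyl group. C6 is joined to C3, C3 to N4, and N4 to C5, which is drawn with the negative formal charge while N4 holds the positive one. The cyano group therefore leaves one end of the chain C6, C3, N4, C5 and arrives at the other end. In the product `C/[C:5]([C:7]#N)=[N:4]/[CH:3]=[C:6](/C)O` both formal charges are gone. C6-C3 rises to a double bond, C3-N4 drops to a single bond, and C7 now stands on C5. At the saddle point the reacting atoms C5, N4, C3, C6 and C7 form a ring of five atoms, with the migrating carbon bridging the two chain ends. The saddle point and the minima on both sides were optimised at B3LYP-D3(BJ)/def2-SVP in the gas phase; the remaining levels are single points on those structures. How high is the barrier for moving the cyano group across the chain, and what does the exchange of one carbon-carbon bond for another return in energy? How far does each answer depend on the level named with it? A convention is needed for the energies: what follows is electronic energy at B3LYP-D3(BJ)/def2-SVP in the gas phase wherever nothing else is named, with each barrier counted from the minimum at the reactant end of the path. For the climb to the saddle point the optimised structures yield a 24.9 kcal/mol barrier in electronic energy above the minimum at the reactant end of the path at B3LYP-D3(BJ)/def2-SVP in the gas phase. The energy between the two ends of the path comes out as a -34.1 kcal/mol reaction energy in electronic energy between the minima at the two ends of the path at B3LYP-D3(BJ)/def2-SVP in the gas phase. The same basis set is taken next, now in the variant that lacks the dispersion term, where the single points give a 26.8 kcal/mol barrier in electronic energy above the minimum at the reactant end of the path at B3LYP/def2-SVP//B3LYP-D3(BJ)/def2-SVP in the gas phase. Set against the level of the geometry, going from B3LYP-D3(BJ)/def2-SVP to B3LYP/def2-SVP//B3LYP-D3(BJ)/def2-SVP, in electronic energy in the gas phase, raises the barrier, counted from the minimum at the reactant end of the path, by 1.9 kcal/mol. The reaction energy is then a -33.3 kcal/mol reaction energy in electronic energy between the minima at the two ends of the path at B3LYP/def2-SVP//B3LYP-D3(BJ)/def2-SVP in the gas phase. Two levels with the triple-zeta basis set remain. One of them returns a 28.4 kcal/mol barrier in electronic energy above the minimum at the reactant end of the path at M06-2X/def2-TZVP//B3LYP-D3(BJ)/def2-SVP in the gas phase. For this level, going from B3LYP-D3(BJ)/def2-SVP to M06-2X/def2-TZVP//B3LYP-D3(BJ)/def2-SVP, in electronic energy in the gas phase, raises the barrier, counted from the minimum at the reactant end of the path, by 3.5 kcal/mol. It is accompanied by a -34.9 kcal/mol reaction energy in electronic energy between the minima at the two ends of the path at M06-2X/def2-TZVP//B3LYP-D3(BJ)/def2-SVP in the gas phase. The other one provides a 26.4 kcal/mol barrier in electronic energy above the minimum at the reactant end of the path at ωB97M-V/def2-TZVP//B3LYP-D3(BJ)/def2-SVP in the gas phase, along with a -35.3 kcal/mol reaction energy in electronic energy between the minima at the two ends of the path at ωB97M-V/def2-TZVP//B3LYP-D3(BJ)/def2-SVP in the gas phase. Here, going from B3LYP-D3(BJ)/def2-SVP to ωB97M-V/def2-TZVP//B3LYP-D3(BJ)/def2-SVP, in electronic energy in the gas phase, raises the barrier, counted from the minimum at the reactant end of the path, by 1.5 kcal/mol.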